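On seeing `Clc1ccc([CH:2]=[N+:9]=[N-:4])cc1.FC(F)[C:1]#[CH:8]>>FC(F)[C:1]1=[CH:8][N:4]=[N:9][C@H:2]1c1ccc(Cl)cc1`, the forecaster thought of a dipole meeting a triple bond. As drawn, from left to right, this step is a 1,3-dipolar cycloaddition of a diazo compound to an alkyne. Partner A is `[N-:4]=[N+:9]=[CH:2]c1ccc(Cl)cc1`, which bears C2, N4 and N9, and partner B is `[CH:8]#[C:1]C(F)F`, which bears C1 and C8. In partner A, C2 carries a hydrogen and the para-chlorophenyl ring, N9 is the central nitrogen and N4 the terminal one. In partner B, C1 carries the difluoromethyl group and C8 is the terminal alkyne carbon with its hydrogen. The new bonds are C2-C1 and N4-C8, so a ring of five atoms closes through C2, C1, C8, N4 and N9. The C2-N9 bond drops to a single bond. The drawn product shows double bonds between C1 and C8 and between N4 and N9, and C2 is now a ring carbon bearing its hydrogen and the aryl group.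

The forecaster pictured C2 carrying most of the filled frontier orbital of the dipole. The forecaster reasoned that C2 would be the nucleophilic end and N4 the electrophilic end. The forecaster argued that the para-chlorophenyl group would stabilise the dipole and nudge the barrier upward. The remote chlorine should reinforce this slightly. The difluoromethyl group should lower the empty orbital of the triple bond, and that should bring the barrier down. The forecaster concluded that the two influences would roughly offset. The forecaster expected C2-C1 to be the more advanced bond because the strongest orbital overlap should occur at the carbon-carbon contact. N4-C8 was expected to lag and to be the longer of the two. The forecaster reasoned that a strongly exothermic step should reach its transition state early, with both forming bonds still long.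

The optimised saddle point has a single imaginary frequency of 426i cm-1. Of the stretching of the two forming bonds in the imaginary mode, C2-C1 makes up 56%. Along the path the bonds change in one stage. Now the geometry of the two contacts. The calculation has a C2-C1 distance of 2.25 Å at the transition state. The forecast of 2.28 Å for C2-C1 is 0.03 Å longer than the calculated value and counts as a hit. For the nitrogen end of the ring, the optimised structure gives an N4-C8 distance of 2.27 Å. The forecast of 2.46 Å for N4-C8 is 0.19 Å longer than the calculated value. The finished ring has a C2-C1 distance of 1.50 Å at the product end of the path and an N4-C8 distance of 1.43 Å.

The next question is how far the bonding has come, and for this the charges are IAO charges and the bond orders are of Wiberg's kind, in the IAO basis, at B3LYP-D3(BJ)/def2-SVP. The new contacts carry a bond order of 0.28 for C2-C1 at the transition state and a bond order of 0.28 for N4-C8. The old framework shows a bond order of 1.28 for C2-N9, a bond order of 2.55 for C1-C8 and a bond order of 2.29 for N4-N9. C2-C1 has covered 28% of the way to its product bond order, and N4-C8 has covered 25% of the way to its product bond order. C2-C1 and N4-C8 are about equally far along at the transition state. On average the two forming bonds stand at 26% of their change in bond order at the transition state, with a synchronicity of 0.94 at the transition state. The blind forecast that the transition state would be early holds: this is an early transition state.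

The frontier orbitals of the separate molecules come next. Partner A shows the HOMO of partner A at -5.7 eV at B3LYP-D3(BJ)/def2-SVP and the LUMO of partner A at -1.8 eV at B3LYP-D3(BJ)/def2-SVP. Partner B shows the HOMO of partner B at -8.5 eV at B3LYP-D3(BJ)/def2-SVP and the LUMO of partner B at -0.1 eV at B3LYP-D3(BJ)/def2-SVP. The gap from the HOMO of partner A to the LUMO of partner B at B3LYP-D3(BJ)/def2-SVP, 5.6 eV, is smaller than the gap from the HOMO of partner B to the LUMO of partner A at B3LYP-D3(BJ)/def2-SVP, 6.6 eV.

For the energetics of the step, unless something else is named, an energy here is an electronic energy with zero-point energy at ωB97M-V/def2-TZVP on geometries from B3LYP-D3(BJ)/def2-SVP in the gas phase, and a barrier is counted from the separated molecules. Across the whole step the calculation gives a reaction energy in electronic energy with zero-point energy between the separate, relaxed molecules of the two sides at ωB97M-V/def2-TZVP//B3LYP-D3(BJ)/def2-SVP in the gas phase that comes to -52.0 kcal/mol. The cost of reaching the saddle point can be split between the two partners. The electronic distortion energy of partner A at B3LYP-D3(BJ)/def2-SVP in the gas phase, 16.5 kcal/mol, is larger than that of partner B, 9.6 kcal/mol. The 16.5 kcal/mol of electronic energy to distort partner A, the 9.6 kcal/mol of electronic energy to distort partner B and the electronic interaction energy of -18.8 kcal/mol between them add up to the barrier of 7.3 kcal/mol in electronic energy above the separated molecules at B3LYP-D3(BJ)/def2-SVP in the gas phase. The climb to the saddle point comes to a 12.3 kcal/mol barrier in electronic energy with zero-point energy above the separated molecules at ωB97M-V/def2-TZVP//B3LYP-D3(BJ)/def2-SVP in the gas phase. The blind forecast of 13.5 kcal/mol for the barrier in electronic energy with zero-point energy above the separated molecules at ωB97M-V/def2-TZVP//B3LYP-D3(BJ)/def2-SVP in the gas phase lies 1.2 kcal/mol over the calculated value and counts as a hit.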